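The bonds to be made and broken can be read, atom by atom, from the labelled step: `COC(=O)[c:5]1[cH:8][cH:3]oc(=O)[cH:2]1.CC(=O)[C:6]#[CH:9]>>COC(=O)[C:5]1=[CH:8][C@@H:3]2OC(=O)[C@H:2]1[CH:9]=[C:6]2C(C)=O`.

The step drawn here, read from left to right, is a Diels-Alder reaction of a 2-pyrone with an alkyne.

Two bonds form: C2-C9 and C3-C6. Each joins a carbon of the pyrone to a carbon of the alkyne. No bond breaks in this step. Nothing leaves either molecule, and the ring oxygen and the carbonyl carbon beside it stay in the product. The other changes are changes of order. C2-C5 drops to a single bond, and so does C8-C3. C5-C8 rises to a double bond. C9-C6 goes from a triple bond to a double bond.

Now the two partners, one at a time. The pyrone is a six-membered ring of five carbons and one oxygen, with a carbonyl group on the carbon beside that oxygen. Read round the ring from the carbonyl carbon, the atoms run C2, C5, C8, C3 and then the ring oxygen. C2 carries one hydrogen and stands directly beside the carbonyl carbon. C5 carries a methyl ester group and no hydrogen. C8 carries one hydrogen. C3 carries one hydrogen and is bonded to the ring oxygen. The new bonds therefore go to the two ends of the chain C2, C5, C8, C3.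

The alkyne has a chain of four carbons. C9 is its terminal carbon and carries one hydrogen. C6 carries an acetyl group, which puts a ketone carbonyl directly on the triple bond.

The pairing can be read off the product. The hydrogen-bearing C9 goes to C2, the carbon beside the lactone carbonyl. The acetyl-bearing C6 goes to C3, the carbon bonded to the ring oxygen. In the product C2 and C3 are bridgeheads, each still with its hydrogen, and three bridges link them: C5 and C8 with their double bond, C9 and C6 with theirs, and the oxygen and carbonyl carbon of the lactone. The methyl ester group stays on C5, next to C2, and the acetyl group stays on C6, next to C3.

Energies are electronic, at B3LYP-D3(BJ)/def2-SVP in the gas phase, counted from the complex of the two partners; how far a bond has come means the share made of its change in Wiberg bond order between the path's two ends.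

The step has a barrier of 21.4 kcal/mol and a reaction energy of -36.7 kcal/mol.

The saddle point in numbers: C2-C9 2.06 Å (bond order 0.42) and C3-C6 2.40 Å (bond order 0.24).

At the saddle point the two forming bonds have come 34% of their way on the mean; its class, 157 steps computed alike, has a median of 33%, with eight of ten from 31% to 35%: this step lies at the upper edge of that span, within a point of its end.

These steps split at their median reaction energy, -31.9 kcal/mol: the more downhill half has its saddle points at a median of 32%, the other half at 34%: in this class the bonds have come less far at the saddle points of the more downhill steps; this step is of the more downhill half.

From class to class: of the 154 classes computed alike, the third whose median reaction energies are the most downhill (-108.0 kcal/mol to -35.0 kcal/mol) has its classes' saddle points at a median of 26%, the middle third 39%, the third at the uphill end (-10.0 kcal/mol to +38.3 kcal/mol) 51%; this step's class, at -31.9 kcal/mol, is of the middle third; for related steps textbooks know this direction, the more downhill the earlier the saddle point, as the Hammond postulate.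

In this step's class the bonds have come within 2 points of the class's median in eight of ten or more of the steps: so much to allow for on a next step of the class; less far the more downhill that next step is.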